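`C1COC([C:8]#[N+:3][S-:7])O1.CC(C)(C)[C:2]#[CH:4]`

When the group on C8 changes in this ring closure, which other quantity changes along with the barrier?

Let us begin with that one position, the group on C8, and the seven groups tried there: cyclobutyl, (methoxycarbonyl)methyl, trifluoromethyl, ethyl, methyl, difluoromethyl and the group drawn in `[S-][N+]#CC1OCCO1`. Everything else stays the same. Take the cyclobutyl member as the example: `C1CC([C:8]#[N+:3][S-:7])C1.CC(C)(C)[C:2]#[CH:4]>>CC(C)(C)[c:2]1[c:8](C2CCC2)[n:3][s:7][cH:4]1`. The reactant `[S-:7][N+:3]#[C:8]C1CCC1` holds the chain C8, N3, S7, and the alkyne `[CH:4]#[C:2]C(C)(C)C` brings C2 and C4, with the tert-butyl group on C2 and a hydrogen on C4. Two bonds form: C8-C2 and S7-C4. The product `CC(C)(C)[c:2]1[cH:4][s:7][n:3][c:8]1C1CCC1` has a five-membered ring with one sulfur, one nitrogen and three carbons. The triple bonds C8-N3 and C2-C4 of the reactants remain as ring bonds.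

Now look at what differs. In every member the group is attached to C8 through a carbon. Three members carry plain alkyl groups: methyl, ethyl and cyclobutyl. Two carry fluorine on the attached carbon: trifluoromethyl, as in `FC(F)(F)[C:8]#[N+:3][S-:7]`, and difluoromethyl, as in `FC(F)[C:8]#[N+:3][S-:7]`. The member `[S-:7][N+:3]#[C:8]C1OCCO1` has two oxygens on that carbon, and the (methoxycarbonyl)methyl member, `COC(=O)C[C:8]#[N+:3][S-:7]`, has a methylene between C8 and its ester group.

How high is the climb in each case? For all the energies, what follows is electronic energy at ωB97M-V/def2-TZVP on geometries from B3LYP-D3(BJ)/def2-SVP in the gas phase wherever nothing else is named, with each barrier counted from the separated molecules. Among the barriers, the lowest barriers in electronic energy above the separated molecules at ωB97M-V/def2-TZVP//B3LYP-D3(BJ)/def2-SVP in the gas phase in the series are about the same: 10.9 kcal/mol for the trifluoromethyl member and 11.8 kcal/mol for the difluoromethyl member. Next, the barrier in electronic energy above the separated molecules at ωB97M-V/def2-TZVP//B3LYP-D3(BJ)/def2-SVP in the gas phase for the 1,3-dioxolan-2-yl member, 13.4 kcal/mol, is lower than that for the methyl member, 16.6 kcal/mol. Then the barrier in electronic energy above the separated molecules at ωB97M-V/def2-TZVP//B3LYP-D3(BJ)/def2-SVP in the gas phase for the cyclobutyl member, 15.5 kcal/mol, and that for the (methoxycarbonyl)methyl member, 14.8 kcal/mol, are about the same. That leaves a 16.1 kcal/mol barrier in electronic energy above the separated molecules at ωB97M-V/def2-TZVP//B3LYP-D3(BJ)/def2-SVP in the gas phase for the ethyl member. Across the seven members there is a range of 5.7 kcal/mol between the lowest and the highest value of the barrier in electronic energy above the separated molecules at ωB97M-V/def2-TZVP//B3LYP-D3(BJ)/def2-SVP in the gas phase in the series.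

Take the reaction energies first. In rising order of the reaction energy in electronic energy between the separate, relaxed molecules of the two sides at ωB97M-V/def2-TZVP//B3LYP-D3(BJ)/def2-SVP in the gas phase: the trifluoromethyl member, -94.2 kcal/mol; the difluoromethyl member, -92.8 kcal/mol; the 1,3-dioxolan-2-yl member, -87.0 kcal/mol, and the (methoxycarbonyl)methyl member, -86.1 kcal/mol, about the same; the cyclobutyl member, -82.1 kcal/mol, and the methyl member, -81.8 kcal/mol, and the ethyl member, -81.6 kcal/mol, about the same. Does the reaction energy go along with the barrier here? Among the seven members, in every pair that differs in both, the lower barrier in electronic energy above the separated molecules at ωB97M-V/def2-TZVP//B3LYP-D3(BJ)/def2-SVP in the gas phase goes with the lower reaction energy between the separate, relaxed molecules of the two sides; in two further pairs the barrier differs though the reaction energy does not.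

Next comes the transition state. Bond orders are Wiberg bond orders in the IAO basis and charges are IAO charges, at B3LYP-D3(BJ)/def2-SVP. The transition state is early in all seven members. How long is C8-C2 at that point? In rising order of the length of C8-C2 at the transition state: the 1,3-dioxolan-2-yl member, 2.40 Å; the (methoxycarbonyl)methyl member, 2.44 Å, and the cyclobutyl member, 2.44 Å, and the ethyl member, 2.45 Å, and the methyl member, 2.45 Å, about the same; the difluoromethyl member, 2.49 Å, and the trifluoromethyl member, 2.49 Å, about the same. How do the two new bonds compare in the member with two oxygens on the attached carbon? The optimised structure has C8-C2 at 2.40 Å and S7-C4 at 2.67 Å at the transition state of the 1,3-dioxolan-2-yl member, and at the transition state of the 1,3-dioxolan-2-yl member, S7-C4 and C8-C2 are about equally far along.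

What about charge? Begin with C8. In rising order of the charge on C8 at the transition state: the trifluoromethyl member, -0.02 e; the difluoromethyl member, 0.01 e, and the 1,3-dioxolan-2-yl member, 0.03 e, about the same; the (methoxycarbonyl)methyl member, 0.09 e, and the cyclobutyl member, 0.09 e, and the ethyl member, 0.09 e, and the methyl member, 0.10 e, about the same. Does the charge on C8 at the transition state go along with the barrier here? Among the seven members, in every pair that differs in both, the lower barrier in electronic energy above the separated molecules at ωB97M-V/def2-TZVP//B3LYP-D3(BJ)/def2-SVP in the gas phase goes with the more negative charge on C8 at the transition state; in four further pairs the barrier differs though that charge does not.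

Now S7. In rising order of the charge on S7 at the transition state: the cyclobutyl member, 0.04 e, and the ethyl member, 0.04 e, and the (methoxycarbonyl)methyl member, 0.05 e, and the methyl member, 0.05 e, and the 1,3-dioxolan-2-yl member, 0.06 e, about the same; the difluoromethyl member, 0.12 e; the trifluoromethyl member, 0.15 e. Does the charge on S7 at the transition state go along with the barrier here? Among the seven members, in every pair that differs in both, the lower barrier in electronic energy above the separated molecules at ωB97M-V/def2-TZVP//B3LYP-D3(BJ)/def2-SVP in the gas phase goes with the more positive charge on S7 at the transition state; in seven further pairs the barrier differs though that charge does not.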